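`N#Cc1ccc([N:8]=[N+:2]=[N-:6])cc1.C[CH:5]=[CH2:9]>>C[C@H:5]1[N:8](c2ccc(C#N)cc2)[N:2]=[N:6][CH2:9]1`

`N#Cc1ccc([N:8]=[N+:2]=[N-:6])cc1.CO[CH:5]=[CH2:9]>>CO[C@H:5]1[N:8](c2ccc(C#N)cc2)[N:2]=[N:6][CH2:9]1`

Read from left to right, both reactions drawn here are of one class: each is a 1,3-dipolar cycloaddition of an azide to an alkene.

The single change from the methyl member to the methoxy member is the group on C5: a methyl group in the one, a methoxy group bound through its oxygen in the other. The alkene is propene in the methyl member and methyl vinyl ether in the methoxy member; in each, C5 is the alkene carbon that carries the group and C9 is the methylene end. Both members share the azide partner, a benzene ring with a cyano group para to an azide chain. That chain runs N8, N2, N6: N8 is bonded to the ring, N2 is the central atom with a formal positive charge, and N6 is the terminal atom with a formal negative charge. In both reactions two bonds form, N8-C5 and N6-C9, and as drawn no bond breaks outright. The C5-C9 double bond drops to a single bond, N8-N2 drops to a single bond, and N2-N6 is drawn double on both sides of the arrow. The changed group therefore stands directly on an atom that takes a new bond. The cyano group lies on the benzene ring, outside the atoms that change. Each product is a triazoline, a five-membered ring of C5, N8, N2, N6 and C9, in which N8 carries the cyanophenyl group and C5, a stereocentre, carries the methyl or methoxy group.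

Either member's barrier starts from the separated molecules; which barrier is the lower is said only for gaps over 1.0 kcal/mol; the kind of energy and the medium stay the same throughout: electronic energy, in the gas phase; no structure is optimised anew for either level: the geometries are those of B3LYP-D3(BJ)/def2-SVP. The methyl member comes to a barrier of 18.6 kcal/mol at B3LYP/def2-SVP, the methoxy member to one of 17.4 kcal/mol; the gap is 1.2 kcal/mol, and the lower barrier is the methoxy member's. The methyl member's barrier stands at 11.9 kcal/mol and the methoxy member's at 11.2 kcal/mol at B3LYP-D3(BJ)/def2-SVP; at 0.7 kcal/mol apart the two are too close to call. The methyl member's barrier moves by -6.7 kcal/mol from B3LYP/def2-SVP to B3LYP-D3(BJ)/def2-SVP, the methoxy member's by -6.2 kcal/mol; the gap, the methoxy member's barrier less the methyl member's, goes from -1.2 kcal/mol to -0.7 kcal/mol: a move of 0.5 kcal/mol. With 648 pairs of 640 reactions of this class counted, the median size of a barrier's move is 7.5 kcal/mol, that of a gap's move 0.6 kcal/mol; 1.2 kcal/mol or less is the move of eight gaps in ten; 355 of the pairs have a gap that is called at B3LYP/def2-SVP: at B3LYP-D3(BJ)/def2-SVP the order is kept in 294 of these, turned round in 1 and too close to call in 60; the count takes in this pair too. As for a further pair of this class, the gap at B3LYP/def2-SVP carries over to B3LYP-D3(BJ)/def2-SVP as it is, within 1.2 kcal/mol in eight cases of ten; a single barrier is another matter: its median move, 7.5 kcal/mol, is at least twice the gap's, 0.6 kcal/mol; none of these numbers says how accurate either level is. Worked on this pair: a move of 0.5 kcal/mol, within the allowance of 1.2 kcal/mol; and the order that is called at B3LYP/def2-SVP cannot be called at B3LYP-D3(BJ)/def2-SVP.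

How often such an estimate holds was counted on some computed cases of the class; for further cases it may hold less often.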